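What could the forecaster see, and what was hidden from it? It had the two drawn molecules, the product, the list of bonds that change, and the method to be used. It had no energy, no length and no bond order from the calculation.

The structures come before anything else. Partner A is `CC(C)[C:9]#[N+:7][O-:2]`, which bears O2, N7 and C9, and partner B is `[CH:6]1=[CH:8]C1`, which bears C6 and C8. In the product `CC(C)[C:9]1=[N:7][O:2][C@H:6]2C[C@@H:8]12` a ring of five atoms is fused to the ring of three carbons. C9-C8 forms and O2-C6 forms, and no bond is marked as breaking. Written with its labels, the step is `CC(C)[C:9]#[N+:7][O-:2].C1[CH:8]=[CH:6]1>>CC(C)[C:9]1=[N:7][O:2][C@H:6]2C[C@@H:8]12`.

From this the forecaster reasoned that both new bonds would form in a single transition state. It reasoned that the barrier would be set by the distortion of both partners and by their orbital match. The forecaster thought the small ring alkene would need only a slight further bending to reach its shape at the saddle point. It expected the rehybridising ring carbons to release energy along the path. The isopropyl group, in the forecaster's view, should not change the electronics of its partner much. A low barrier was therefore expected. With so reactive a partner the forecaster expected an early transition state, and it expected both forming bonds to be still long there. The forecaster argued that the dipole carbon and the alkene carbon would carry the larger orbital coefficients (true of the dipole's LUMO, but mistaken for this alkene, whose ends are equivalent), so that the carbon-carbon distance should be the shorter of the two.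

What has to be known first? Where the atoms stand at the saddle point. There the reacting atoms form a ring of five atoms, and the optimised structure has C9-C8 at 2.26 Å at the transition state. For this carbon-carbon contact, the forecast of 2.25 Å for C9-C8 came out 0.01 Å too short, which counts as a hit. And the carbon-oxygen contact? The same geometry shows O2-C6 at 2.42 Å. The forecast of 2.40 Å for O2-C6 came out 0.02 Å too short, which counts as a hit. For scale, the finished ring has C9-C8 at 1.49 Å at the product end of the path and O2-C6 at 1.41 Å.

A length alone does not tell how much bonding there is, and a second measure is needed. A convention has to be fixed: by bond order is meant the Wiberg bond order in the IAO basis, by charge the IAO charge, at B3LYP-D3(BJ)/def2-SVP. On that measure C9-C8 has covered 23% of the way to its product bond order at the transition state, and O2-C6 has covered 18% of the way to its product bond order. What of the triple bond and the double bond of the drawn structures? The calculation finds a C9-N7 bond order of 2.16 and a C8-C6 bond order of 1.69. Does the path hold a pause between the changes? By the computed path, along the path the bonds change in one stage. How far along is the whole event? On average the two forming bonds stand at 20% of their change in bond order at the transition state. On the position of the saddle point, the blind forecast that the transition state would be early holds: the saddle point is early.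

Now the height of the barrier, and again a convention must come before any value: unless something else is named, an energy here is an electronic energy at ωB97M-V/def2-TZVP on geometries from B3LYP-D3(BJ)/def2-SVP in the gas phase, and a barrier is counted from the separated molecules. What does each molecule pay to reach its shape at the saddle point? A split of the energy at the geometry's own level answers that: the 12.7 kcal/mol of electronic energy to distort partner A, the 3.8 kcal/mol of electronic energy to distort partner B and the electronic interaction energy of -11.5 kcal/mol between them add up to the barrier of 5.0 kcal/mol in electronic energy above the separated molecules at B3LYP-D3(BJ)/def2-SVP in the gas phase. Which partner pays what is then plain, for the electronic distortion energy of partner A at B3LYP-D3(BJ)/def2-SVP in the gas phase, 12.7 kcal/mol, is larger than that of partner B, 3.8 kcal/mol. That split belongs to the level of the geometry. What remains to be asked is the barrier at the level of the convention. There the climb comes out as a 9.1 kcal/mol barrier in electronic energy above the separated molecules at ωB97M-V/def2-TZVP//B3LYP-D3(BJ)/def2-SVP in the gas phase. Against this value, the blind forecast of 7.0 kcal/mol for the barrier in electronic energy above the separated molecules at ωB97M-V/def2-TZVP//B3LYP-D3(BJ)/def2-SVP in the gas phase came out 2.1 kcal/mol too low.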